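Which groups sit on the reacting atoms, and what can be trusted before any calculation enters? The drawing comes first: `[CH:2]#[N+:6][NH-:7].Fc1cccc([C:3]#[CH:9])c1>>Fc1cccc(-[c:3]2[cH:2][n:6][nH:7][cH:9]2)c1`. C3 carries the aryl ring, whose fluorine stands meta to the alkyne, while C9 carries only a hydrogen. In the other partner C2 is a terminal carbon with one hydrogen. N7 also has one hydrogen and bears the negative formal charge, and N6 stands between the two ends with the positive one. Two bonds form, C2-C3 and N7-C9. The product holds a ring of five atoms, and the aryl ring stays on C3.

The step drawn here, read from left to right, is a 1,3-dipolar cycloaddition of a nitrile imine to an alkyne.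

What would a forecast from these structures alone say? The forecaster reasoned that a nitrile imine was a high-energy, unstabilized dipole. It reasoned that frontier coefficients would favour the opposite pairing of ends, so this path should carry a somewhat higher barrier. The forecaster thought the meta fluorine too remote to change much. For the energy of the whole step, the forecaster reasoned that a triple bond and the cumulated pi system would give way to two sigma bonds and an aromatic sextet.

Before any height means anything, the scale has to be fixed. What follows is electronic energy at ωB97M-V/def2-TZVP on geometries from B3LYP-D3(BJ)/def2-SVP in the gas phase, with each barrier counted from the separated molecules, wherever nothing else is named.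

So how high is the saddle point? The calculation gives a barrier of 9.5 kcal/mol in electronic energy above the separated molecules at ωB97M-V/def2-TZVP//B3LYP-D3(BJ)/def2-SVP in the gas phase. The blind forecast of 13.0 kcal/mol for the barrier in electronic energy above the separated molecules at ωB97M-V/def2-TZVP//B3LYP-D3(BJ)/def2-SVP in the gas phase proved 3.5 kcal/mol too high.

A sceptic asks next how much of that figure belongs to the method. What do other levels give on the very same geometries? The barrier in electronic energy above the separated molecules in the gas phase, always with the saddle point and the minima on both sides as optimised at B3LYP-D3(BJ)/def2-SVP, comes to 6.9 kcal/mol at B3LYP-D3(BJ)/def2-SVP, 10.8 kcal/mol at B3LYP/6-31G(d), 9.2 kcal/mol at ωB97X-D/def2-SVP and 9.5 kcal/mol at ωB97M-V/def2-TZVP.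

And what does each change of method do, set against the level that supplied the geometries? Going from B3LYP-D3(BJ)/def2-SVP to B3LYP/6-31G(d)//B3LYP-D3(BJ)/def2-SVP, in electronic energy in the gas phase, raises the barrier, counted from the separated molecules, by 3.9 kcal/mol. Going from B3LYP-D3(BJ)/def2-SVP to ωB97X-D/def2-SVP//B3LYP-D3(BJ)/def2-SVP, in electronic energy in the gas phase, raises the barrier, counted from the separated molecules, by 2.3 kcal/mol.

One question remains: where does the step lead? The path closes on a -105.2 kcal/mol reaction energy in electronic energy between the minima at the two ends of the path at B3LYP-D3(BJ)/def2-SVP in the gas phase. The same two minima show a -107.6 kcal/mol reaction energy in electronic energy between the minima at the two ends of the path at ωB97M-V/def2-TZVP//B3LYP-D3(BJ)/def2-SVP in the gas phase. The two sides, taken apart, show a -110.9 kcal/mol reaction energy in electronic energy between the separate, relaxed molecules of the two sides at ωB97M-V/def2-TZVP//B3LYP-D3(BJ)/def2-SVP in the gas phase. The blind forecast of -86.0 kcal/mol for the reaction energy in electronic energy between the separate, relaxed molecules of the two sides at ωB97M-V/def2-TZVP//B3LYP-D3(BJ)/def2-SVP in the gas phase proved 24.9 kcal/mol too high.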